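`CS[C:2](=[S:7])[O:4][C@@:1]1(C(C)=O)CCCC[CH2:9]1`

C1 is a carbon of a six-membered ring, and it bears an acetyl group and the oxygen O4. O4 is bonded to C2, which carries a methylsulfanyl group and the doubly bonded sulfur S7. Beside C1 in the ring stands C9, which bears the hydrogen H9.

The step as drawn is `CS[C:2](=[S:7])[O:4][C@@:1]1(C(C)=O)CCCC[CH2:9]1>>CS[C:2]([SH:7])=[O:4].CC(=O)[C:1]1=[CH:9]CCCC1`

As drawn, from left to right, this step is a Chugaev elimination.

Which bonds have to change on the way from left to right? H9-S7 forms, while H9-C9 and C1-O4 break. C9-C1 rises to a double bond, O4-C2 rises to a double bond, and C2-S7 drops to a single bond. At the transition state the reacting atoms form a ring of six atoms.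

How high is the saddle point? What follows is electronic energy at ωB97M-V/def2-TZVP on geometries from B3LYP-D3(BJ)/def2-SVP in the gas phase wherever nothing else is named, with each barrier counted from the reactant at its lowest located minimum. The step has to pass a barrier of 29.6 kcal/mol in electronic energy above the reactant at its lowest located minimum at ωB97M-V/def2-TZVP//B3LYP-D3(BJ)/def2-SVP in the gas phase.

Does that number stay put once the nuclei are treated as vibrating? With zero-point energy included, the step shows a barrier of 26.4 kcal/mol in electronic energy with zero-point energy above the reactant at its lowest located minimum at ωB97M-V/def2-TZVP//B3LYP-D3(BJ)/def2-SVP in the gas phase.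

What does enthalpy make of it? The enthalpy of activation is the heat taken up per mole, at constant pressure, in carrying the reactant to the transition state. Here the calculation arrives at a barrier of 26.5 kcal/mol in enthalpy above the reactant at its lowest located minimum at ωB97M-V/def2-TZVP//B3LYP-D3(BJ)/def2-SVP in the gas phase.

And free energy? The step comes out with a barrier of 27.4 kcal/mol in free energy (harmonic, 1 atm) above the reactant at its lowest located minimum at ωB97M-V/def2-TZVP//B3LYP-D3(BJ)/def2-SVP in the gas phase. Treating the low modes separately gives a barrier of 26.7 kcal/mol in free energy (low modes after Grimme, 1 atm) above the reactant at its lowest located minimum at ωB97M-V/def2-TZVP//B3LYP-D3(BJ)/def2-SVP in the gas phase.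

Does the standard state matter? The harmonic treatment now yields a barrier of 27.4 kcal/mol in free energy (harmonic, 1 M) above the reactant at its lowest located minimum at ωB97M-V/def2-TZVP//B3LYP-D3(BJ)/def2-SVP in the gas phase. The treatment of the low modes yields a barrier of 26.7 kcal/mol in free energy (low modes after Grimme, 1 M) above the reactant at its lowest located minimum at ωB97M-V/def2-TZVP//B3LYP-D3(BJ)/def2-SVP in the gas phase.

What happens when the geometries stay and the functional is exchanged? With the saddle point and the minima on both sides kept as optimised at B3LYP-D3(BJ)/def2-SVP, the barrier in electronic energy above the reactant at its lowest located minimum in the gas phase comes to 23.5 kcal/mol at B3LYP-D3(BJ)/def2-SVP, 29.9 kcal/mol at M06-2X/6-311+G(d,p), 25.3 kcal/mol at PBE0-D3(BJ)/def2-TZVP, 26.6 kcal/mol at ωB97X-D/6-311+G(d,p) and 29.6 kcal/mol at ωB97M-V/def2-TZVP.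

How does each compare with the level that produced the geometries? Going from B3LYP-D3(BJ)/def2-SVP to M06-2X/6-311+G(d,p)//B3LYP-D3(BJ)/def2-SVP, in electronic energy in the gas phase, raises the barrier, counted from the reactant at its lowest located minimum, by 6.4 kcal/mol. Going from B3LYP-D3(BJ)/def2-SVP to PBE0-D3(BJ)/def2-TZVP//B3LYP-D3(BJ)/def2-SVP, in electronic energy in the gas phase, raises the barrier, counted from the reactant at its lowest located minimum, by 1.8 kcal/mol, and going from B3LYP-D3(BJ)/def2-SVP to ωB97X-D/6-311+G(d,p)//B3LYP-D3(BJ)/def2-SVP, in electronic energy in the gas phase, raises the barrier, counted from the reactant at its lowest located minimum, by 3.1 kcal/mol.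

What does a surrounding medium do to the count? Going from the gas phase to a conductor-like polarizable continuum model of acetonitrile at B3LYP-D3(BJ)/def2-SVP, in electronic energy, lowers the barrier, counted from the reactant at its lowest located minimum, by 2.2 kcal/mol, while going from the gas phase to the SMD (solvation model based on density) continuum model of acetonitrile at B3LYP-D3(BJ)/def2-SVP, in electronic energy, lowers the barrier, counted from the reactant at its lowest located minimum, by 2.7 kcal/mol. Going from the gas phase to the SMD (solvation model based on density) continuum model of toluene at B3LYP-D3(BJ)/def2-SVP, in electronic energy, lowers the barrier, counted from the reactant at its lowest located minimum, by 1.1 kcal/mol.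

Where does the step lead? The path has a -9.7 kcal/mol reaction energy in electronic energy between the minima at the two ends of the path at B3LYP-D3(BJ)/def2-SVP in the gas phase. The step shows a -7.1 kcal/mol reaction energy in electronic energy between the minima at the two ends of the path at ωB97M-V/def2-TZVP//B3LYP-D3(BJ)/def2-SVP in the gas phase.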